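`C/[CH:9]=[CH:6]\N.N/[N:2]=[CH:4]\O`

Ring of four reacting atoms at the saddle point, C9, C6, N2 and C4, and the reaction that brings them into it: `C/[CH:9]=[CH:6]\N.N/[N:2]=[CH:4]\O>>C[CH:9]1[CH:4](O)[N:2](N)[CH:6]1N`. A class here gathers steps in which the same bonds change; in this step a carbon-carbon bond forms, a carbon-nitrogen bond forms, a carbon-carbon double bond becomes a single bond and a carbon-nitrogen double bond becomes a single bond; its fellow members are steps that start from two molecules, from a public data set, recomputed here. Membership goes by the changing bonds and by which of them share an atom, not by what else the molecules bear; the largest member has 10 non-hydrogen atoms.

Now the two molecules, for later me. Both are open chains as drawn. One molecule, `C/[CH:9]=[CH:6]\N`, is a three-carbon chain with its double bond between C9 and C6. C9 carries the methyl group and one hydrogen; C6 carries an amino group and one hydrogen, and the methyl and amino groups are drawn cis across the double bond. The other molecule, `N/[N:2]=[CH:4]\O`, has its double bond between N2 and C4. N2 carries an amino group and has no hydrogen of its own; C4 carries a hydroxyl group and one hydrogen, and the amino and hydroxyl groups are also drawn cis across the double bond.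

C9-C4 forms, joining the methyl-bearing carbon to the hydroxyl-bearing carbon. C6-N2 forms, joining the amino-bearing carbon to the nitrogen that carries the other amino group. C6-C9 drops to a single bond, and C4-N2 drops to a single bond. New in the product `C[CH:9]1[CH:6](N)[N:2](N)[CH:4]1O` is a saturated ring of three carbons and one nitrogen, with N2 now bearing two ring bonds beside its amino group, and each of C9, C4 and C6 two ring bonds beside its hydrogen and its group.

The two barriers told here count from the separated molecules; in this class two molecules meet at the saddle point; all at B3LYP-D3(BJ)/def2-SVP, geometries and harmonic frequencies too, as ideal gases at 298.15 K and 1 atm each. To the electronic barrier are added the changes in zero-point energy and thermal enthalpy and the entropy term, which is minus the temperature times the change in entropy. A correction of +13.4 kcal/mol leads from this step's barrier of 46.8 kcal/mol in electronic energy to 60.2 kcal/mol in free energy. At the saddle point the two partners travel and tumble as one body; the free motion that is lost shows in the entropy term, +13.7 kcal/mol by itself. In the 82 steps counted for this class the median correction is +13.4 kcal/mol, four in five from +12.1 kcal/mol to +14.4 kcal/mol; this step's correction lies inside that range. On a further step of the class add 13.4 kcal/mol to the electronic barrier and keep a margin of 1.3 kcal/mol: that held in at least four of five counted steps. For this step the sum is 60.2 kcal/mol, the computed barrier 60.2 kcal/mol: a gap of 0.0 kcal/mol, inside the margin.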